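`C[C@@H:5](c1ncco1)[C:1](=O)[CH:8]=[N+:3]=[N-:2]`

Start with the bonds that have to be made and broken: what becomes of C5-C8, C5-C1 and C8-N3? Read them off the reaction as drawn: `C[C@@H:5](c1ncco1)[C:1](=O)[CH:8]=[N+:3]=[N-:2]>>C[C@@H:5](c1ncco1)[CH:8]=[C:1]=O.[N:3]#[N:2]`. As drawn, from left to right, this step is a Wolff rearrangement.

What is the molecule on the left? It is a diazo ketone. C1 is a carbonyl carbon, bonded to its oxygen, to C5 and to C8. C8 carries one hydrogen and a double bond to N3, and N3 is doubly bonded to N2. As drawn, N3 has the formal positive charge and N2 the formal negative charge, and the molecule is neutral overall. What sits at C5? Beside C1 there are three groups: a methyl group, a hydrogen and an oxazole ring. That ring has five members, one oxygen and one nitrogen among them, and it is joined to C5 through the ring carbon between those two heteroatoms.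

Now count the changes. One bond forms: C5-C8, a new carbon-carbon bond. Two bonds break: C5-C1, which takes C5 off the carbonyl carbon, and C8-N3, which takes the two nitrogens off C8. C1-C8 rises to a double bond, and N3-N2 rises to a triple bond. What do you have on the right? There are two molecules. One is dinitrogen, made of N3 and N2. The other is a ketene: C8 now bears C5 and its hydrogen, and C1 bears C8 and the oxygen. The drawing gives C5 the same arrangement on both sides, with C8 standing where C1 stood.

The geometries come from B3LYP-D3(BJ)/def2-SVP; the barriers, electronic energies in the gas phase, count from the reactant at its lowest located minimum. This step's barrier is 44.5 kcal/mol at B3LYP/def2-SVP and 44.5 kcal/mol at B3LYP-D3(BJ)/def2-SVP: it moves by 0.0 kcal/mol. Over 101 steps of the class, computed alike, that change has a median of 0.0 kcal/mol; its middle eight tenths run from -0.7 kcal/mol to +0.8 kcal/mol: this step lies inside that span. Between B3LYP/def2-SVP and B3LYP-D3(BJ)/def2-SVP the class's median move is small, 0.0 kcal/mol: on a next step of this class computed alike it is the allowance that counts: 0.8 kcal/mol around the barrier at B3LYP/def2-SVP with the median added, as in eight of ten or more of these steps. On this step itself 44.5 kcal/mol with the median added gives 44.5 kcal/mol, 0.0 kcal/mol from the 44.5 kcal/mol at B3LYP-D3(BJ)/def2-SVP: within that allowance; with nothing added the two barriers lie 0.0 kcal/mol apart; this step is itself among the 101 steps counted. This step's barrier is better taken from ωB97M-V/def2-TZVP, which on the same geometries gives 35.3 kcal/mol.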